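`C/[N:5]=[C:2](\c1ccc(C2CCC2)cc1)[N:6]=[N+:7]=[N-:9]`

A methyl group sits on N5 and a para-cyclobutylphenyl group on C2, and these two atoms are joined by a double bond. C2 carries a further substituent, the azide chain N6, N7, N9, attached through N6. In the reactant as drawn, the methyl group and the aryl group stand on one side of the N5-C2 double bond and the azide chain on the other. The reactant is `C/N=C(/N=[N+]=[N-])c1ccc(C2CCC2)cc1`, with its reacting atoms labelled in `C/[N:5]=[C:2](\c1ccc(C2CCC2)cc1)[N:6]=[N+:7]=[N-:9]`. Within the azide chain, N7 carries a formal positive charge and the terminal atom N9 a formal negative charge. The atoms N5, C2, N6, N7 and N9 form an open chain, with N5 and N9 at its two ends. The reaction joins these ends: the new bond N5-N9 forms and closes a ring. In the same step, N5-C2 drops to a single bond, C2-N6 rises to a double bond and N6-N7 drops to a single bond. Every atom of the reactant stays in the product, and reactant and product are isomers. The product is `C[n:5]1[n:9][n:7][n:6][c:2]1-c1ccc(C2CCC2)cc1`, a tetrazole. Its five-membered ring consists of one carbon atom and four nitrogen atoms. The methyl group stays on N5, now a ring atom between C2 and N9. The para-cyclobutylphenyl group stays on C2, the ring's one carbon atom, which lies between N5 and N6. The cyclobutane ring and the benzene ring stand outside the bonds that change, and in the product the four-membered ring is still para to the link between the benzene ring and C2.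

As drawn, this reaction is an azide-tetrazole ring closure; a card of that class is counted over 32 such reactions that we have computed ourselves, each with a path that joins its two ends; all of them start from an N-methylbenzimidoyl azide with a group in the para position. Energies are electronic energies at ωB97M-V/def2-TZVP//B3LYP-D3(BJ)/def2-SVP in the gas phase; a barrier counts from the minimum at the reactant end of the path. The card's median barrier is 13.8 kcal/mol, and eight of ten of its barriers lie between 13.7 kcal/mol and 13.9 kcal/mol. As an estimate for a member left out, the median of the others has a mean absolute error of 0.1 kcal/mol; for 100% of the members it lies within two kcal/mol. Made without this reaction, the estimate is 13.8 kcal/mol. Computed for this reaction itself, the barrier is 13.8 kcal/mol. Among the card's barriers this one lies at the lower edge of the span that holds eight of ten. The estimate came out exactly right, to the tenth; the card's mean error is 0.1 kcal/mol. At the saddle point, for N5-N9 the card's middle eight tenths run from 2.19 Å to 2.20 Å, the card's estimate is 2.20 Å, the calculated length 2.20 Å. By how far its bonds have changed, this is an early transition state.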